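The forecaster thought of a migration on seeing `C=[C:9](C)[NH:3]N[N:4]=[O:1]` beside `C=[C:9](C)[O:1][n:4]1[nH][nH:3]1`. The vinyl carbon C9, which bears a methyl group and a terminal methylene, leaves the nitrogen N3 and ends up on the oxygen O1 of the nitroso end. In the same step a ring of three nitrogen atoms appears in the product.

What do the drawn structures demand? N3-C9 breaks, C9-O1 forms, and N3-N4 forms and so makes the small ring. The reacting atoms C9, N3, N4 and O1 make up a ring of four atoms at the saddle point.

How hard should the passage be? The forecaster reasoned that a planar carbon would pass through a bridging position with difficulty. It reasoned that a hydrogen or a saturated carbon would bridge with greater ease, but it was mistaken about the saturated carbon, since a vinyl carbon, helped by its π bond, usually bridges more readily than a saturated one. The forecaster argued that the ring of three nitrogens would be costly to build, and it thought that the open chain would give up its conjugation on the way. The forecaster concluded that the step should run against the energy and that the climb should be very high.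

Where should the saddle point lie on such a path? The forecaster inferred that it should look like the product. It pictured C9-O1 as substantially made and N3-C9 as considerably stretched though still holding. The two distances were expected to lie close to one another, with the carbon-oxygen contact expected to be the slightly longer of the two.

Now the geometry that the optimisation delivers. The bond under attack starts with N3-C9 measuring 1.41 Å at the reactant end of the path. The optimised saddle point has N3-C9 measuring 1.83 Å at the transition state. On this breaking bond, the forecast of 1.95 Å for N3-C9 is 0.12 Å longer than the calculated value and counts as a hit.

The next distance to ask about is the contact between the carbon and the oxygen. The same structure has C9-O1 measuring 1.87 Å. The forecast of 2.05 Å for C9-O1 is 0.18 Å longer than the calculated value. The bond ends with C9-O1 measuring 1.38 Å at the product end of the path.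

What of the bond that makes the small ring? Here the saddle point shows N3-N4 measuring 1.43 Å at the transition state, and the far minimum shows N3-N4 measuring 1.43 Å at the product end of the path.

Which motion carries the molecule over the top? The structure has a single imaginary frequency of 700i cm-1. Within that mode, of the stretching of the three forming and breaking bonds in the imaginary mode, N3-C9 makes up 51%, and of the stretching of the three forming and breaking bonds in the imaginary mode, C9-O1 makes up 46%. For the ring bond, of the stretching of the three forming and breaking bonds in the imaginary mode, N3-N4 makes up 3%.

How far has each bond come? A word on terms: by bond order is meant the Wiberg bond order in the IAO basis, by charge the IAO charge, at B3LYP-D3(BJ)/def2-SVP. In these terms N3-N4 has covered 95% of the way to its product bond order at the transition state. Beside it, N3-C9 has covered 51% of the way to its product bond order, and C9-O1 has covered 45% of the way to its product bond order. Over the set, the three forming and breaking bonds have made 64% of their change in bond order on average. As to where that places the saddle point, the blind forecast that the transition state would be late holds: the saddle point is late.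

How high is the climb? For what comes next, energies are given in electronic energy at ωB97M-V/def2-TZVP//B3LYP-D3(BJ)/def2-SVP in the gas phase, unless something else is named, and a barrier is counted from the minimum at the reactant end of the path. Between its two ends the step carries a 37.6 kcal/mol reaction energy in electronic energy between the minima at the two ends of the path at ωB97M-V/def2-TZVP//B3LYP-D3(BJ)/def2-SVP in the gas phase. The calculation finds a barrier of 99.1 kcal/mol in electronic energy above the minimum at the reactant end of the path at ωB97M-V/def2-TZVP//B3LYP-D3(BJ)/def2-SVP in the gas phase. Against that height, the blind forecast of 56.0 kcal/mol for the barrier in electronic energy above the minimum at the reactant end of the path at ωB97M-V/def2-TZVP//B3LYP-D3(BJ)/def2-SVP in the gas phase lies 43.1 kcal/mol under the calculated value.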